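`CC(=O)[CH:7]=[N+:8]=[N-:2].C[C:4](C)=[S:5]`

Which of C7-S5, N2-C4, C7-N8 and S5-C4 have to be made, and which have to be broken, in `CC(=O)[CH:7]=[N+:8]=[N-:2].C[C:4](C)=[S:5]>>CC(=O)[C@@H:7]1[N:8]=[N:2][C:4](C)(C)[S:5]1`?

The step drawn here, read from left to right, is a 1,3-dipolar cycloaddition of a diazo compound to a thiocarbonyl group.

What is each molecule on the left? In the diazo compound `CC(=O)[CH:7]=[N+:8]=[N-:2]`, C7 carries an acetyl group and one hydrogen and is double-bonded to N8. N8 is double-bonded to the terminal N2, with a formal positive charge on N8 and a formal negative charge on N2. In its partner `C[C:4](C)=[S:5]`, C4 carries two methyl groups and is double-bonded to S5.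

What stands on the right? The product `CC(=O)[C@@H:7]1[N:8]=[N:2][C:4](C)(C)[S:5]1` is a single molecule with a ring of five atoms, in the order C7, N8, N2, C4, S5. It has a double bond between the two nitrogens and carries no formal charges.

Which bonds are new, and which are gone? Two bonds form: C7-S5 joins the carbon of the diazo compound to the sulfur, and N2-C4 joins its terminal nitrogen to the thiocarbonyl carbon. C7-N8 drops to a single bond, and S5-C4 drops to a single bond.

What does the ring carry? C7 is a stereocentre, drawn as one configuration, with the acetyl group and the hydrogen on it.

The energies are electronic, in the gas phase; the geometries come from B3LYP-D3(BJ)/def2-SVP and stay the same at both levels; reaction energies are differences between the separate, relaxed molecules of the two sides. The reaction energy of this step is -21.7 kcal/mol at B3LYP-D3(BJ)/def2-SVP, -17.8 kcal/mol at B3LYP-D3(BJ)/def2-TZVP: the reaction energy shifts by +3.9 kcal/mol. For this class (71 counted steps), the same change of level shifts the reaction energy by +3.5 kcal/mol in the median, by +2.7 kcal/mol to +4.6 kcal/mol in eight of ten; this step, one of those counted, lies inside that span. As to a further step of the class, add 3.5 kcal/mol to its reaction energy at B3LYP-D3(BJ)/def2-SVP to estimate the one at B3LYP-D3(BJ)/def2-TZVP, usually to within 1.1 kcal/mol, that span's farthest reach from its median; it is the shift's spread that the margin measures: how near either level comes to the true value is another matter. For this step the rule yields -21.7 kcal/mol plus 3.5 kcal/mol, that is -18.2 kcal/mol; at B3LYP-D3(BJ)/def2-TZVP the calculation gives -17.8 kcal/mol; 0.4 kcal/mol apart, inside the margin.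

How often such an estimate holds was counted on some computed cases of the class; for further cases it may hold less often.

This step's reaction energy is better taken from ωB97M-V/def2-TZVP, which on the same geometries gives -26.5 kcal/mol.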